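At the reacting atoms, as drawn: in `[CH:8]#[C:6]C`, C6 bears a methyl group and C8 is the alkyne end, bearing one hydrogen. In `[OH:5][S:7]C1CCC1`, S7 bears a cyclobutyl ring of four carbons and O5, and O5 bears H5. The step as drawn is `C[C:6]#[CH:8].C1CC([S:7][OH:5])C1>>C[C:6](=[CH2:8])[S@:7](C1CCC1)=[O:5]`. As drawn, from left to right, this step is a syn addition of a sulfenic acid to an alkyne over five centres, giving the vinyl sulfoxide. H5 passes from O5 to C8: O5-H5 breaks and C8-H5 forms. S7 bonds to the internal alkyne carbon, the one with the methyl group: C6-S7 forms, and C8-C6 drops from a triple to a double bond. New in `[CH2:8]=[C:6](C)[S@@:7](=[O:5])C1CCC1`: C6 now bears S7 beside its methyl group, C8 bears two hydrogens, and the sulfur-oxygen bond between S7 and O5 is drawn double.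

Counted from the separated molecules: electronic energies, gas phase, geometries from B3LYP-D3(BJ)/def2-SVP throughout. Between B3LYP/def2-SVP and B3LYP-D3(BJ)/def2-SVP this step's barrier moves by -6.7 kcal/mol: from 14.3 kcal/mol to 7.6 kcal/mol. Over 338 steps of the class, computed alike, that change has a median of -6.4 kcal/mol; its middle eight tenths run from -9.1 kcal/mol to -5.1 kcal/mol: this step lies inside that span. The class's median added to the barrier at B3LYP/def2-SVP estimates the barrier at B3LYP-D3(BJ)/def2-SVP for a next step computed alike, 2.7 kcal/mol being the allowance: among the steps counted the allowance covered eight of ten or more. This step's own barriers, 14.3 kcal/mol at B3LYP/def2-SVP and 7.6 kcal/mol at B3LYP-D3(BJ)/def2-SVP, differ by 6.7 kcal/mol; counting the median in, the sum is 7.9 kcal/mol, the distance 0.3 kcal/mol: within the allowance. The 338 steps counted include this step.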